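`N[C:3]1=[C:1](N)[C:7](=O)[N:4]=N1`

Look at the bonds before anything else. C3-N4 forms, and C7-N4 breaks. That is the whole of the making and breaking, and you can read it straight off the reaction: `N[C:3]1=[C:1](N)[C:7](=O)[N:4]=N1>>N[C:3]1([C:1](N)=[C:7]=O)N=[N:4]1`.

What do you start from? The reactant `N[C:3]1=[C:1](N)[C:7](=O)[N:4]=N1` is a ring of five atoms, in which N4 is bonded to the carbonyl carbon C7 and to the other ring nitrogen. C3 and C1 each carry an amino group and are joined by a double bond. What do you end with? In the product `N[C:1](=[C:7]=O)[C:3]1(N)N=[N:4]1`, N4 has let go of C7 and holds C3, so C3 and the two nitrogens close a ring of three atoms. Two further bonds answer to this. C3-C1 drops to a single bond. C7-C1 rises to a double bond, which leaves C7 doubly bonded on both sides, to C1 and to its oxygen.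

Which atoms take part at the saddle point? C3, C1, C7 and N4, and there the reacting atoms form a ring of four atoms.

Now to the energies, and you need the convention before any number: the level is B3LYP-D3(BJ)/def2-SVP in the gas phase and the energies are given in electronic energy, unless something else is named; a barrier is counted from the minimum at the reactant end of the path. The saddle point and the minima on both sides of it were optimised at that level, and every other level is a single point on those structures.

Here are the questions for you. How high is the barrier at the geometry's own level? What does each of the other levels give for it? How large is each shift against the geometry's own level?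

Take the barriers to begin with: with the saddle point and the minima on both sides kept as optimised at B3LYP-D3(BJ)/def2-SVP, the barrier in electronic energy above the minimum at the reactant end of the path in the gas phase comes to 53.4 kcal/mol at B3LYP-D3(BJ)/def2-SVP, 53.1 kcal/mol at B3LYP/def2-SVP and 54.3 kcal/mol at ωB97M-V/def2-TZVP.

And the reaction energies? At the geometry's own level the step has a reaction energy of 37.8 kcal/mol in electronic energy between the minima at the two ends of the path at B3LYP-D3(BJ)/def2-SVP in the gas phase. With the dispersion term left off, you find a reaction energy of 37.5 kcal/mol in electronic energy between the minima at the two ends of the path at B3LYP/def2-SVP//B3LYP-D3(BJ)/def2-SVP in the gas phase. The third level yields a reaction energy of 34.5 kcal/mol in electronic energy between the minima at the two ends of the path at ωB97M-V/def2-TZVP//B3LYP-D3(BJ)/def2-SVP in the gas phase.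

Only now the shifts in the barrier, in the same order of levels. Set against B3LYP-D3(BJ)/def2-SVP, B3LYP/def2-SVP//B3LYP-D3(BJ)/def2-SVP moves the barrier, counted from the minimum at the reactant end of the path, by 0.3 kcal/mol, which counts as about the same, both in electronic energy in the gas phase. Set against B3LYP-D3(BJ)/def2-SVP, ωB97M-V/def2-TZVP//B3LYP-D3(BJ)/def2-SVP moves the barrier, counted from the minimum at the reactant end of the path, by 0.9 kcal/mol, which counts as about the same, both in electronic energy in the gas phase.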